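Student: How close can someone come to the saddle point of this loss of dihydrogen, if all they have is the drawing?

That is what a blind forecast tried. The forecaster could see the structures, the list of bonds that change, and the questions put to it; it could see no number of the calculation. The reaction is `N#C[C@@H]1C[C@@H:6]1[CH:9]=O>>[H][H].N#C[C@@H]1C[C:6]1=[C:9]=O`. In the reactant `N#C[C@@H]1C[C@@H:6]1[CH:9]=O` a three-membered ring carries a cyano group on one carbon and a formyl group on the neighbouring carbon, C6. C6 holds H6, and the formyl carbon C9 holds H9. Between reactant and products C6-H6 breaks, C9-H9 breaks and H9-H6 forms, while C9-C6 rises to a double bond. The four reacting atoms form a ring of four at the transition state.

Now the reasoning. The forecaster reasoned that such a four-membered ring would give poor overlap, and that nothing would help the two hydrogens to meet. It reasoned that turning a ring carbon into a doubly bonded one would put the products above the reactant, and that this would pull the transition state toward the product side. The forecaster judged the cyano group too remote to matter. The barrier was therefore expected to exceed that of a plain aldehyde giving up dihydrogen. On the lengths, the forecaster thought that both bonds from carbon to hydrogen should be long at the transition state. It reasoned that C6 would be changing its hybridisation, so C6-H6 should be the more stretched of the two. With so much reorganisation assumed done, the forecaster concluded that the transition state would be late.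

Here is where the numbers come from. The data set of Grambow, Pattanaik and Green gives the saddle point and the energies at B97-D3/def2-mSVP: electronic energies in the gas phase, each side as the set optimised it, the molecules of a side together as one complex. Ours, at B3LYP-D3(BJ)/def2-SVP on the set's geometries, are the bond orders (Wiberg, IAO basis), the IAO charges and any energy named at that level. The set checked that the motion of the imaginary mode fits the bonds that change, and it reports no path followed down from the saddle point.

Take the geometry before the energies. The reactant has a C9-H9 distance of 1.12 Å in the reactant and a C6-H6 distance of 1.09 Å. The saddle point shows H9-H6 at 1.01 Å and C9-H9 at 1.40 Å and C6-H6 at 1.60 Å at the transition state. On the two breaking bonds: the bond order of C6-H6 at the transition state, 0.30, is smaller than that of C9-H9, 0.45. On how far each has come: C9-H9 has made 49% of its change in bond order at the transition state, and C6-H6 has made 68% of its change in bond order. For the new bond, H9-H6 has made 34% of its change in bond order. Over all three, the three forming and breaking bonds have made 50% of their change in bond order on average. The mode that belongs to the saddle point has a single imaginary frequency of 1649i cm-1.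

Then the energies. The calculation gives a barrier of 87.1 kcal/mol above the reactant. For the step as a whole it gives a reaction energy that comes to 38.6 kcal/mol. For the way back it gives a reverse barrier of 48.5 kcal/mol above the products' complex.

Now we can go item by item. On the height: the blind forecast of 88.0 kcal/mol for the barrier was 0.9 kcal/mol too high, which counts as a hit. On the formyl bond: the blind forecast of 1.45 Å for C9-H9 at the transition state was 0.05 Å too long, which counts as a hit. On the ring bond: the forecast of 1.56 Å for C6-H6 was 0.04 Å too short, which counts as a hit. On the position of the saddle point: the blind forecast that the transition state would be late does not hold: the transition state is central.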